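Two bonds have to break in `C[C:4]1(C)[CH2:1][N:5](c2ccc(C(F)(F)F)cc2)[C:6]1=O>>C[C:4](C)=[CH2:1].O=[C:6]=[N:5]c1ccc(C(F)(F)F)cc1`: C4-C6, between the ring carbon that carries the two methyl groups and the carbonyl carbon, and C1-N5, between the methylene carbon and the nitrogen that bears the trifluoromethyl-substituted phenyl ring. The reactant is a four-membered ring, and it comes apart into two molecules. On the product side C4-C1 is drawn as a double bond in the alkene and N5-C6 as a double bond in the isocyanate, with the oxygen still on C6.

The step drawn here, read from left to right, is a [2+2] cycloreversion of a beta-lactam to an alkene and an isocyanate.

What stands open is the height of this step, and that question has parts. Which kind of energy is meant? How far does the number move from one kind to the next? From which point on the reactant side does the count begin?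

Here the level is ωB97M-V/def2-TZVP//B3LYP-D3(BJ)/def2-SVP in the gas phase, energies are told in electronic energy and a barrier is measured from the reactant at its lowest located minimum, save where something else is named. The calculation finds a 60.0 kcal/mol barrier in electronic energy above the reactant at its lowest located minimum at ωB97M-V/def2-TZVP//B3LYP-D3(BJ)/def2-SVP in the gas phase for the step.

The same saddle point can now be read in other kinds of energy, one at a time. With zero-point energy counted in, the step shows a 56.9 kcal/mol barrier in electronic energy with zero-point energy above the reactant at its lowest located minimum at ωB97M-V/def2-TZVP//B3LYP-D3(BJ)/def2-SVP in the gas phase. Enthalpy comes next, and the step shows a 57.3 kcal/mol barrier in enthalpy above the reactant at its lowest located minimum at ωB97M-V/def2-TZVP//B3LYP-D3(BJ)/def2-SVP in the gas phase. Free energy is the next kind, and the harmonic treatment gives a 55.5 kcal/mol barrier in free energy (harmonic, 1 atm) above the reactant at its lowest located minimum at ωB97M-V/def2-TZVP//B3LYP-D3(BJ)/def2-SVP in the gas phase.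

The treatment of low modes after Grimme gives each vibration an entropy between that of a harmonic oscillator and that of a free rotor, closer to the rotor the softer the vibration, and leaves zero-point energy and enthalpy harmonic. That treatment gives a 56.3 kcal/mol barrier in free energy (low modes after Grimme, 1 atm) above the reactant at its lowest located minimum at ωB97M-V/def2-TZVP//B3LYP-D3(BJ)/def2-SVP in the gas phase. For the other standard state, the harmonic treatment gives a 55.5 kcal/mol barrier in free energy (harmonic, 1 M) above the reactant at its lowest located minimum at ωB97M-V/def2-TZVP//B3LYP-D3(BJ)/def2-SVP in the gas phase, and the treatment of low modes gives a 56.3 kcal/mol barrier in free energy (low modes after Grimme, 1 M) above the reactant at its lowest located minimum at ωB97M-V/def2-TZVP//B3LYP-D3(BJ)/def2-SVP in the gas phase.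

All of these count from the reactant at its lowest located minimum. From where else can the count begin? The minimum at the reactant end of the path is a starting point of its own, and from it the step shows a 60.1 kcal/mol barrier in electronic energy above the minimum at the reactant end of the path at ωB97M-V/def2-TZVP//B3LYP-D3(BJ)/def2-SVP in the gas phase.

Where does the step lead? The path has a reaction energy of 15.4 kcal/mol in electronic energy between the minima at the two ends of the path at ωB97M-V/def2-TZVP//B3LYP-D3(BJ)/def2-SVP in the gas phase. The same path has a reaction energy of 13.9 kcal/mol in electronic energy between the minima at the two ends of the path at B3LYP-D3(BJ)/def2-SVP in the gas phase.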